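`C[C@@H:2](N)C[C:3](O)=[C:8]=O`

In the reactant, C2 carries a methyl group, an amino group and H2, and a methylene group links it to C3, which carries a hydroxyl group and is double-bonded to C8 of a ketene: `C[C@@H:2](N)C[C:3](O)=[C:8]=O>>C[C@@:2]1(N)C[C@:3]1(O)[CH:8]=O`. In this step, as in every member of its class, a carbon-carbon bond forms, a carbon-hydrogen bond forms, a carbon-hydrogen bond breaks and a carbon-carbon double bond becomes a single bond; the members are steps that start from one molecule, all from a public data set and recomputed here. The sorting looks at the changing bonds and at which of them share an atom, at nothing beyond in the molecule; the members hold up to 9 non-hydrogen atoms. The reactant is an open chain in which C2 lies two bonds from C3 and three bonds from C8. C8, the central carbon of the ketene, bears only C3 and its oxygen. In this step H2 passes from C2 to C8: the C2-H2 bond breaks and the C8-H2 bond forms. In the same step the C2-C3 bond forms, joining the carbon that bore H2 to the carbon that bears the hydroxyl group, and C3-C8 drops to a single bond. At the saddle point the reacting atoms C2, H2, C8 and C3 form a ring of four atoms. The product is a cyclopropane whose new ring holds C2, C3 and the methylene carbon. C2 now bears the methyl and amino groups, and C3 the hydroxyl group and a formyl group made up of C8, H2 and the former ketene oxygen. The geometries come from B3LYP-D3(BJ)/def2-SVP; the barriers, electronic energies in the gas phase, count from the minimum at the reactant end of the path. The barrier of this step: 33.6 kcal/mol at M06-2X/def2-TZVP; 33.3 kcal/mol at ωB97M-V/def2-TZVP; the move, -0.3 kcal/mol. Among the 53 steps of its class computed alike the median move is -0.5 kcal/mol; between -2.0 kcal/mol and +0.8 kcal/mol lie eight of ten: this step lies inside that span. The class's median move is small, -0.5 kcal/mol, so it is the allowance that counts; take the barrier at M06-2X/def2-TZVP of a next step computed alike and add the median of its class; the barrier at ωB97M-V/def2-TZVP should lie within 1.5 kcal/mol of that: it held in eight of ten or more of these steps. Taken as it is, this step's barrier at M06-2X/def2-TZVP misses the one at ωB97M-V/def2-TZVP by 0.3 kcal/mol; the sum with the median, 33.1 kcal/mol, is 0.2 kcal/mol off, within the allowance. This step is one of the 53 steps counted.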